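Begin at the reactant end of the path, before any bond has started to change, and take the step as it is drawn: `N#CC[N:1]=[N+:9]=[N-:8].CC/[CH:6]=[CH:5]\C>>CC[C@H:6]1[N:8]=[N:9][N:1](CC#N)[C@H:5]1C`. The step drawn here, read from left to right, is a 1,3-dipolar cycloaddition of an azide to an alkene.

What are the two molecules? The azide is `N#CC[N:1]=[N+:9]=[N-:8]`. Read it from the left: a cyano group, a methylene carbon, then the chain of three nitrogens. N1 is the nitrogen on the methylene carbon, N9 is the central nitrogen with the formal positive charge, and N8 is the terminal nitrogen with the formal negative charge. The alkene is `CC/[CH:6]=[CH:5]\C`, a pentene drawn cis, and its double bond runs between C5 and C6.

What sits on the reacting atoms? N1 bears the cyanomethyl group, with the cyano group one carbon away from the azide chain. C5 bears a methyl group and one hydrogen; C6 bears an ethyl group and one hydrogen. N9 and N8 bear no substituent. You can see that the two carbons of the alkene carry different groups.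

Which bonds form? There are two: N1-C5 is a new bond, and N8-C6 is a new bond. Note the pairing: the nitrogen with the cyanomethyl group joins the carbon with the methyl group, and the terminal nitrogen joins the carbon with the ethyl group.

What happens to the bonds already there? N1-N9 drops to a single bond, and C5-C6 drops to a single bond. N9-N8 is drawn as a double bond on both sides of the arrow, and the formal charges are gone from the product.

And what do you have at the far end of the path? The product is `CC[C@H:6]1[N:8]=[N:9][N:1](CC#N)[C@H:5]1C`, a five-membered ring of three nitrogens and two carbons, running N1, N9, N8, C6, C5 and back to N1. N1 still carries the cyanomethyl group, C5 the methyl group and C6 the ethyl group, and both ring carbons are drawn as stereocentres. Between the two ends lies the saddle point, where the reacting atoms N1, N9, N8, C6 and C5 form a ring of five atoms.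

Counted from the complex of the two partners, the energies are electronic, at B3LYP-D3(BJ)/def2-SVP in the gas phase; how far a bond has come is measured by the share made of its change in Wiberg bond order from end to end of the path. 17.7 kcal/mol is the barrier, -25.4 kcal/mol the reaction energy. The saddle point in numbers: N1-C5 2.23 Å (bond order 0.28) and N8-C6 2.14 Å (bond order 0.35). 33%: so far, on the mean, the two forming bonds have come at the saddle point; over 434 steps of the class, computed alike, the median is 35%, and the middle eight tenths run from 26% to 39%: this step lies inside that span. Halved at the median of their reaction energies, -21.0 kcal/mol, these steps show a median of 34% at the saddle points of the more downhill half and of 37% in the other half: in this class the bonds have come less far at the saddle points of the more downhill steps; this step is of the more downhill half. Three classes, computed alike and ordered by their median reaction energies, each with that median and, behind it, the median of how far the bonds have come at its saddle points: a 1,3-dipolar cycloaddition of an azide to an alkyne, 145 steps: -66.6 kcal/mol, 22%; this step's class, 434 steps: -21.0 kcal/mol, 35%; a Cope rearrangement, 509 steps: -2.0 kcal/mol, 49%. Eight of ten or more of the steps of this step's class keep within 9 points of its median; allow for as much on a next step of the class; less far the more downhill that next step is.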